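The question is which bonds change in the step `C[C:4](=O)[NH:9][CH2:5]N>>[H]/[N:9]=[CH:5]\N.C[CH:4]=O` and what barrier belongs to it in two kinds of calculation. In `C[C:4](=O)[NH:9][CH2:5]N` the carbonyl carbon C4 carries a methyl group and a doubly bonded oxygen, and its third neighbour is the amide nitrogen N9. N9 bears one hydrogen and joins C4 to the methylene carbon C5. C5 carries a terminal amino group besides N9, and of its two hydrogens the one named H5 is the one that moves. As drawn, H5 lies three bonds from C4, along the path through C5 and N9. The steps of its class are taken from two public data sets and computed anew: those in which the same pattern of bonds between the same elements forms, breaks and changes in order. Four bonds change in this step. Two of them concern H5: C5-H5 breaks and C4-H5 forms, which carries the hydrogen from one carbon to the other across N9. N9-C4 breaks as well, and this cuts the amide link between the acetyl part and the rest of the molecule. C5-N9 rises to a double bond. At the saddle point C4, N9, C5 and H5 form a ring of four atoms. The methyl group, the oxygen and the amino group take part in none of these bond changes. One molecule becomes two. `C[CH:4]=O` is acetaldehyde, in which C4 now bears the former H5 in place of N9. `[H]/[N:9]=[CH:5]\N` is formamidine, in which the new double bond joins C5 and N9, N9 keeps its hydrogen, and C5 keeps its amino group and its remaining hydrogen. Gas phase, electronic energies, barriers from the minimum at the reactant end of the path; the geometries come from B3LYP-D3(BJ)/def2-SVP. From M06-2X/def2-TZVP to ωB97M-V/def2-TZVP this step's barrier goes from 69.7 kcal/mol to 68.6 kcal/mol: by -1.1 kcal/mol. Eight of ten of the 86 steps of its class computed alike show a move between -2.0 kcal/mol and -0.3 kcal/mol, with a median of -1.1 kcal/mol: this step lies inside that span. For a next step of this class computed alike: add the class's median to the barrier at M06-2X/def2-TZVP and allow for 0.9 kcal/mol: in eight of ten or more of these steps the sum lay that near the barrier at ωB97M-V/def2-TZVP. On this step itself 69.7 kcal/mol with the median added gives 68.6 kcal/mol, 0.0 kcal/mol from the 68.6 kcal/mol at ωB97M-V/def2-TZVP: within that allowance; taken as it is, the barrier at M06-2X/def2-TZVP misses that at ωB97M-V/def2-TZVP by 1.1 kcal/mol; this step is one of the 86 steps counted.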